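How far along its path does the saddle point of this step lie, and does that go with the other steps of its kind?

Let us take it slowly, and start with what the drawing carries at the reacting atoms: `C/[CH:6]=[CH:7]/CCC/[CH:2]=[C:3](\C(F)(F)F)[CH:8]=[CH2:4]>>C[C@H:6]1[CH2:4][CH:8]=[C:3](C(F)(F)F)[C@H:2]2CCC[C@@H:7]21`. A trifluoromethyl group sits on C3. A methyl group sits on C6. C2, C7 and C8 each bear one hydrogen, and C4 is a methylene end with two hydrogens. A chain of three methylene groups links C7 to C2.

The step drawn here, read from left to right, is an intramolecular Diels-Alder reaction.

Now read the step atom by atom. The reactant, `[CH2:4]=[CH:8]/[C:3](=[CH:2]/CCC/[CH:7]=[CH:6]/C)C(F)(F)F`, is one open chain with three carbon-carbon double bonds in it: between C2 and C3, between C8 and C4, and between C6 and C7. The first two of these are joined through the single bond C8-C3, and those four carbons, C2, C3, C8 and C4, are the diene. Its two ends are C2, which carries the chain of methylene groups, and C4, the methylene end. The trifluoromethyl group stands on C3, an inner carbon of the diene, right next to C2. The third double bond, between C6 and C7, is the dienophile. One of its carbons, C7, carries the other end of the same chain, and the other, C6, carries the methyl group.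

Two bonds form, C4-C6 and C2-C7. C4-C8 drops to a single bond. C3-C2 drops to a single bond. C6-C7 drops to a single bond. C8-C3 rises to a double bond, and that double bond keeps the trifluoromethyl group on C3.

The product, `C[C@H:6]1[CH2:4][CH:8]=[C:3](C(F)(F)F)[C@H:2]2CCC[C@@H:7]21`, has two rings. The six-membered ring runs through C2, C3, C8, C4, C6 and C7. The five-membered ring holds C2, C7 and the three methylene groups. The two rings share the bond C2-C7. The methyl group stays on C6, now a ring carbon, and C2, C6 and C7 are stereocentres as drawn.

So your question becomes this: how far have C4-C6 and C2-C7 come at the saddle point?

Energies are electronic, at B3LYP-D3(BJ)/def2-SVP in the gas phase, counted from the minimum at the reactant end of the path; how far a bond has come means the share made of its change in Wiberg bond order between the path's two ends. 19.8 kcal/mol is the barrier, -37.9 kcal/mol the reaction energy. The saddle point has C4-C6 at 2.33 Å (bond order 0.33) and C2-C7 at 2.19 Å (bond order 0.36). The 166 steps of its class, computed alike, have a median of 35% for how far the two forming bonds have come at the saddle point, and eight of ten lie between 33% and 38%; here it is 35% on the mean: this step lies inside that span. Of these steps the half with a reaction energy of -36.3 kcal/mol or under has its saddle points at a median of 34%, the other half at 37%: in this class the bonds have come less far at the saddle points of the more downhill steps; this step is of the more downhill half. Its class beside two others computed alike, in the order of their median reaction energies; each gives that median and the median of how far the bonds have come at the saddle points: this step's class, 166 steps: -36.3 kcal/mol, 35%; a loss of carbon dioxide from a beta-lactone ([2+2] cycloreversion to an alkene), 142 steps: -14.7 kcal/mol, 59%; a retro-hetero-Diels-Alder loss of carbon dioxide from a 3,6-dihydro-2-pyranone to a diene, 409 steps: -0.4 kcal/mol, 53%. A next step of this step's class has 3 points to allow for around the class's median: eight of ten or more of its steps keep within that; less far the more downhill that next step is.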